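The forecaster pictured a five-membered ring that sheds sulfur dioxide in one motion, with the ring double bond relocating into a diene.

The drawing supplies the frame for that thought. The reactant is `C[C:9]1=[C:2](OC(C)(C)C)[CH2:4][S:1](=O)(=O)[CH2:3]1`: S1 carries two oxygens and is bonded to the methylene carbons C3 and C4, C2 bears the tert-butoxy group, C9 bears the methyl group, C4 is attached to C2, and C3 is attached to C9. The step as a whole is `CC(C)(C)O[C:2]1=[C:9](C)[CH2:3][S:1](=O)(=O)[CH2:4]1>>CC(C)(C)O[C:2]([C:9](C)=[CH2:3])=[CH2:4].O=[S:1]=O`, and it leaves the diene `[CH2:3]=[C:9](C)[C:2](=[CH2:4])OC(C)(C)C` and sulfur dioxide, `O=[S:1]=O`. C3-S1 and C4-S1 break, C4-C2 and C9-C3 rise to double bonds, and C2-C9 drops to a single bond.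

The forecaster judged that the methyl group on C9 would have little effect. It reasoned that the tert-butoxy group on C2 would act as a strong donor, one that should support the developing diene and any partial positive character at C2. That influence was expected to reach C4. C4-S1 would then stand slightly longer than C3-S1 at the transition state, and both bonds should be stretched beyond a normal carbon-sulfur length while remaining unbroken. The forecaster reasoned that the barrier would come from stretching two strong carbon-sulfur bonds. The donor was expected to ease that climb relative to the parent ring, and the entropy gained at the transition state should ease it further. The forecaster concluded that the transition state would be central, since the diene should be partly formed and the bonds should have gone part of the way toward separated fragments.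

The calculation locates a saddle point with a single imaginary frequency of 284i cm-1, and the path has a single stage. The methylene carbon C4 is joined to C2, the carbon with the tert-butoxy group. For the bond from this carbon to sulfur, the path starts with C4-S1 at 1.83 Å at the reactant end of the path and arrives at C4-S1 at 2.04 Å at the transition state. The forecast of 2.36 Å for C4-S1 was 0.32 Å too long. On the other side of the ring, the optimised structures have C3-S1 at 1.83 Å at the reactant end of the path and C3-S1 at 2.37 Å at the transition state. The forecast of 2.24 Å for C3-S1 was 0.13 Å too short, which counts as a hit. Set side by side, C3-S1 at the transition state, 2.37 Å, is longer than C4-S1, 2.04 Å. The forecast that C4-S1 would be the longer bond does not hold. The motion across the saddle point can be read from the mode itself: of the stretching of the two breaking bonds in the imaginary mode, C3-S1 makes up 74%.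

Bond orders are Wiberg bond orders in the IAO basis and charges are IAO charges, at B3LYP-D3(BJ)/def2-SVP. The breaking bonds show a C4-S1 bond order of 0.54 at the transition state and a C3-S1 bond order of 0.33. The carbon framework shows a C4-C2 bond order of 1.18, a C9-C3 bond order of 1.38 and a C2-C9 bond order of 1.40. C4-S1 stands at 33% of its change in bond order, while C3-S1 stands at 57% of its change in bond order. C3-S1 is further along than C4-S1 at the transition state. The two breaking bonds have made 45% of their change in bond order on average at the transition state, and the calculation adds a synchronicity of 0.73 at the transition state. The blind forecast that the transition state would be central holds: this is a central transition state.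

Charges complete the description. For sulfur, the path starts with S1 with a charge of 1.93 e at the reactant end of the path and arrives at S1 with a charge of 1.56 e at the transition state. One methylene carbon appears as C3 with a charge of -0.44 e at the reactant end of the path and C3 with a charge of -0.31 e at the transition state. The other appears as C4 with a charge of -0.46 e at the reactant end of the path and C4 with a charge of -0.42 e at the transition state.

The energies remain. Unless something else is named, an energy here is a free energy (low modes after Grimme, 1 M) at B3LYP-D3(BJ)/def2-TZVP on geometries from B3LYP-D3(BJ)/def2-SVP in the gas phase, and a barrier is counted from the reactant at its lowest located minimum. For the overall step, the calculation has a reaction energy of 0.1 kcal/mol in free energy (low modes after Grimme, 1 M) between the separate, relaxed molecules of the two sides at B3LYP-D3(BJ)/def2-TZVP//B3LYP-D3(BJ)/def2-SVP in the gas phase. The continuum models come next. Going from the gas phase to the SMD (solvation model based on density) continuum model of acetonitrile at B3LYP-D3(BJ)/def2-SVP, in electronic energy, moves the barrier, counted from the reactant at its lowest located minimum, by 0.1 kcal/mol, which counts as about the same. Going from the gas phase to the SMD (solvation model based on density) continuum model of toluene at B3LYP-D3(BJ)/def2-SVP, in electronic energy, moves the barrier, counted from the reactant at its lowest located minimum, by 0.1 kcal/mol, which counts as about the same. The climb itself is the final quantity. With the saddle point and the minima on both sides kept as optimised at B3LYP-D3(BJ)/def2-SVP, the barrier in free energy (low modes after Grimme, 1 M) above the reactant at its lowest located minimum in the gas phase comes to 17.9 kcal/mol at B3LYP-D3(BJ)/def2-SVP, 20.0 kcal/mol at B3LYP-D3(BJ)/6-31G(d), 24.3 kcal/mol at PBE0-D3(BJ)/def2-SVP, 26.7 kcal/mol at ωB97X-D/6-311+G(d,p) and 22.7 kcal/mol at B3LYP-D3(BJ)/def2-TZVP. The blind forecast of 31.0 kcal/mol for the barrier in free energy (low modes after Grimme, 1 M) above the reactant at its lowest located minimum at B3LYP-D3(BJ)/def2-TZVP//B3LYP-D3(BJ)/def2-SVP in the gas phase was 8.3 kcal/mol too high.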